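`O=[C:3]=[CH:9]F.C[C:4]1=[CH:7]C1`

A fluorine and a hydrogen sit on C9 of the ketene, whose other carbon, C3, carries the oxygen through a double bond; in the partner, a methylcyclopropene, a methyl group sits on C4 and a hydrogen on C7, the two carbons of the ring double bond, and each of them is also bonded to the ring's methylene carbon: `O=[C:3]=[CH:9]F.C[C:4]1=[CH:7]C1>>C[C@:4]12C[C@H:7]1[C:3](=O)[C@@H:9]2F`. As drawn, from left to right, this step is a [2+2] cycloaddition of a ketene with an alkene to a cyclobutanone. The product is a bicyclic ketone in which a four-membered ring and a three-membered ring share one edge. C9-C4 and C3-C7 are new bonds on the product side. C9-C3 drops to a single bond. C7-C4 drops to a single bond and is the shared edge. In the product, C3 is the carbonyl carbon, with C7 and C9 as its carbon neighbours. The product is drawn with a defined configuration at C4, C7 and C9. The energies are electronic, in the gas phase; both levels are run on one set of geometries, from B3LYP-D3(BJ)/def2-SVP; by reaction energy is meant the difference between the separate, relaxed molecules of the two sides. At B3LYP/def2-SVP this step's reaction energy is -60.2 kcal/mol; at B3LYP-D3(BJ)/def2-SVP it is -65.4 kcal/mol, a shift of -5.2 kcal/mol. In this class, with 85 steps counted, the shift has its median at -6.2 kcal/mol; -7.5 kcal/mol to -5.0 kcal/mol holds eight of ten; among those counted, this step lies inside that span. As to a further step of the class, take 6.2 kcal/mol off the value at B3LYP/def2-SVP, and the result estimates its reaction energy at B3LYP-D3(BJ)/def2-SVP, with a margin of 1.3 kcal/mol (how far the span above reaches from its median); what the margin covers is the shift's spread among the counted steps, not the error of either level. On this step: -60.2 kcal/mol less 6.2 kcal/mol gives -66.4 kcal/mol; the calculation at B3LYP-D3(BJ)/def2-SVP has -65.4 kcal/mol, 1.0 kcal/mol away, inside the margin.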